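I start from the bonds, and I read them off the step as drawn, `C[N@+:1](c1ccc(C#N)cc1)([CH2:6][C:3]#[CH:2])[O-:9]>>C[N:1](c1ccc(C#N)cc1)[O:9][CH:2]=[C:3]=[CH2:6]`: C2-O9 has to form and C6-N1 has to break. The step drawn here, read from left to right, is a [2,3] shift of propargylamine N-oxides to O-allenyl hydroxylamines.

N1 carries a methyl group, an aryl ring with a cyano group, O9 and the methylene carbon C6. N1 bears the formal positive charge and O9 the formal negative charge. C6 is joined to C3, and C3 is triple-bonded to the terminal carbon C2. In the product, O9 is bound to N1 and C2, and C2, C3 and C6 make up the allene chain. C3-C6 rises to a double bond. C2-C3 is drawn triple on one side and double on the other.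

I take the saddle point and the minima on both sides as optimised at B3LYP-D3(BJ)/def2-SVP in the gas phase. Every other level is a single point on those geometries. How high is the barrier? What does each other level give for it? And what does each give for the reaction energy?

Unless something else is named, an energy here is an electronic energy at B3LYP-D3(BJ)/def2-SVP in the gas phase and a barrier is counted from the reactant at its lowest located minimum. The calculation starts me off with a 12.1 kcal/mol barrier at B3LYP-D3(BJ)/def2-SVP in the gas phase, in electronic energy, above the reactant at its lowest located minimum. Two further basis sets come next. The first brings a 13.4 kcal/mol barrier at B3LYP-D3(BJ)/6-31G(d)//B3LYP-D3(BJ)/def2-SVP in the gas phase, in electronic energy, above the reactant at its lowest located minimum. The second brings a 13.4 kcal/mol barrier at B3LYP-D3(BJ)/def2-TZVP//B3LYP-D3(BJ)/def2-SVP in the gas phase, in electronic energy, above the reactant at its lowest located minimum. Three further levels remain. Here I find a 15.0 kcal/mol barrier at PBE0-D3(BJ)/def2-SVP//B3LYP-D3(BJ)/def2-SVP in the gas phase, in electronic energy, above the reactant at its lowest located minimum. Next stands a 19.8 kcal/mol barrier at ωB97X-D/def2-TZVP//B3LYP-D3(BJ)/def2-SVP in the gas phase, in electronic energy, above the reactant at its lowest located minimum. Then comes a 22.8 kcal/mol barrier at M06-2X/def2-TZVP//B3LYP-D3(BJ)/def2-SVP in the gas phase, in electronic energy, above the reactant at its lowest located minimum.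

Now I turn to the product end of the step. The computed starting value is a reaction energy of -28.1 kcal/mol at B3LYP-D3(BJ)/def2-SVP in the gas phase, in electronic energy, between the reactant and the product, each at its lowest located minimum. Beside it I write a reaction energy of -25.4 kcal/mol at B3LYP-D3(BJ)/6-31G(d)//B3LYP-D3(BJ)/def2-SVP in the gas phase, in electronic energy, between the reactant and the product, each at its lowest located minimum. Next I have a reaction energy of -23.2 kcal/mol at B3LYP-D3(BJ)/def2-TZVP//B3LYP-D3(BJ)/def2-SVP in the gas phase, in electronic energy, between the reactant and the product, each at its lowest located minimum. The three further levels open with a reaction energy of -28.3 kcal/mol at PBE0-D3(BJ)/def2-SVP//B3LYP-D3(BJ)/def2-SVP in the gas phase, in electronic energy, between the reactant and the product, each at its lowest located minimum. After that stands a reaction energy of -22.4 kcal/mol at ωB97X-D/def2-TZVP//B3LYP-D3(BJ)/def2-SVP in the gas phase, in electronic energy, between the reactant and the product, each at its lowest located minimum. The series closes with a reaction energy of -19.9 kcal/mol at M06-2X/def2-TZVP//B3LYP-D3(BJ)/def2-SVP in the gas phase, in electronic energy, between the reactant and the product, each at its lowest located minimum.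

What separates each level from the geometry's own level? I go through the barriers in the same order. Beginning with the basis sets, in electronic energy in the gas phase, the change from B3LYP-D3(BJ)/def2-SVP to B3LYP-D3(BJ)/6-31G(d)//B3LYP-D3(BJ)/def2-SVP raises the barrier, counted from the reactant at its lowest located minimum, by 1.3 kcal/mol. Next, in electronic energy in the gas phase, the change from B3LYP-D3(BJ)/def2-SVP to B3LYP-D3(BJ)/def2-TZVP//B3LYP-D3(BJ)/def2-SVP raises the barrier, counted from the reactant at its lowest located minimum, by 1.3 kcal/mol. Turning to the three further levels, in electronic energy in the gas phase, the change from B3LYP-D3(BJ)/def2-SVP to PBE0-D3(BJ)/def2-SVP//B3LYP-D3(BJ)/def2-SVP raises the barrier, counted from the reactant at its lowest located minimum, by 2.9 kcal/mol. Next in line, in electronic energy in the gas phase, the change from B3LYP-D3(BJ)/def2-SVP to ωB97X-D/def2-TZVP//B3LYP-D3(BJ)/def2-SVP raises the barrier, counted from the reactant at its lowest located minimum, by 7.7 kcal/mol. Finally, in electronic energy in the gas phase, the change from B3LYP-D3(BJ)/def2-SVP to M06-2X/def2-TZVP//B3LYP-D3(BJ)/def2-SVP raises the barrier, counted from the reactant at its lowest located minimum, by 10.7 kcal/mol.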